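If I have only the two structures in hand, how far can I get on this step, and where does the calculation end up?

Start from what the forecaster could see: the structures, the bonds that change, the level and the medium. What it could not see was any number of the calculation. The step as drawn is `O=[N+]([O-])c1ccc([C:1]#[N+:6][CH2-:9])cc1.N#C/[CH:7]=[CH:3]/C#N>>N#C[C@@H:7]1[C:1](c2ccc([N+](=O)[O-])cc2)=[N:6][CH2:9][C@H:3]1C#N`. As drawn, from left to right, this step is a 1,3-dipolar cycloaddition of a nitrile ylide to an alkene. Partner A is `[CH2-:9][N+:6]#[C:1]c1ccc([N+](=O)[O-])cc1`, which bears C1, N6 and C9, and partner B is `N#C/[CH:7]=[CH:3]/C#N`, which bears C3 and C7.

Read the drawing atom by atom. In partner A the chain runs from C1 through N6 to C9. C1 carries a benzene ring with a nitro group at the para position, and C9 is a methylene end. In partner B, C3 and C7 are the two carbons of the double bond, and each carries a cyano group. Two new bonds must form, C1-C7 and C9-C3. The product is a five-membered ring with one nitrogen in it, and the nitro-bearing benzene ring and both cyano groups stay on as substituents.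

From these structures the forecaster reasoned that the ylide would be electron rich and the alkene electron poor. The forecaster reasoned that the main orbital interaction should be donation from the ylide into the empty orbital of the alkene. The forecaster expected that donation to be strongest at the methylene end C9, taking it, probably wrongly, for the nucleophilic end, which in a nitrile ylide of this kind is usually the aryl-bearing carbon C1. The forecaster concluded that C9-C3 would be the shorter forming bond at the transition state and that C1-C7 would be the longer one. The forecaster argued that the nitro group should dampen the dipole somewhat and raise the barrier. The forecaster judged that the reactivity of the dipole and the two cyano groups on the alkene should keep that barrier in check. The forecaster assumed that a strongly exothermic step should reach its transition state early and that both forming bonds would still be long.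

Now the calculation, and a word on conventions: unless something else is named, an energy here is an electronic energy at ωB97M-V/def2-TZVP on geometries from B3LYP-D3(BJ)/def2-SVP in the gas phase and a barrier is counted from the complex of the two partners. Begin with the frontier orbitals of each partner. The calculation places the HOMO of partner A at -6.0 eV at B3LYP-D3(BJ)/def2-SVP and the LUMO of partner A at -2.6 eV at B3LYP-D3(BJ)/def2-SVP. Partner B has the HOMO of partner B at -8.5 eV at B3LYP-D3(BJ)/def2-SVP and the LUMO of partner B at -3.2 eV at B3LYP-D3(BJ)/def2-SVP. The gap from the HOMO of partner A to the LUMO of partner B at B3LYP-D3(BJ)/def2-SVP, 2.7 eV, is smaller than the gap from the HOMO of partner B to the LUMO of partner A at B3LYP-D3(BJ)/def2-SVP, 5.9 eV.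

Next come the two ends of the path. The step as a whole comes with a -70.0 kcal/mol reaction energy in electronic energy between the minima at the two ends of the path at ωB97M-V/def2-TZVP//B3LYP-D3(BJ)/def2-SVP in the gas phase. The path runs in one stage, and its saddle point carries a single imaginary frequency of 246i cm-1. How high is that saddle point? The climb comes out as a barrier of 1.4 kcal/mol in electronic energy above the complex of the two partners at ωB97M-V/def2-TZVP//B3LYP-D3(BJ)/def2-SVP in the gas phase. The blind forecast of 9.0 kcal/mol for the barrier in electronic energy above the complex of the two partners at ωB97M-V/def2-TZVP//B3LYP-D3(BJ)/def2-SVP in the gas phase lies 7.6 kcal/mol over the calculated value.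

Now the geometry of that saddle point, one forming bond at a time. Take the bond to the carbon that bears the benzene ring: the optimised structure has C1-C7 at 2.37 Å at the transition state. The forecast of 2.55 Å for C1-C7 is 0.18 Å longer than the calculated value. Turn to the bond at the methylene end, where the saddle point shows C9-C3 at 2.51 Å. The forecast of 2.25 Å for C9-C3 is 0.26 Å shorter than the calculated value. Set beside each other, C1-C7 at the transition state, 2.37 Å, is shorter than C9-C3, 2.51 Å. At the other end of the path stand C1-C7 at 1.54 Å at the product end of the path and C9-C3 at 1.57 Å.

What moves as the system crosses the saddle point? C1-C7 makes up 34% of the stretching of the two forming bonds in the imaginary mode, and C9-C3 makes up 66% of the stretching of the two forming bonds in the imaginary mode.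

To follow the electrons we need one more convention: by bond order is meant the Wiberg bond order in the IAO basis, by charge the IAO charge, at B3LYP-D3(BJ)/def2-SVP. Charge comes next. Partner A has given up 0.27 e of charge at the transition state, and partner B has taken up 0.27 e of charge at the transition state. Atom by atom, the path starts with C9 with a charge of -0.27 e at the reactant end of the path and reaches C9 with a charge of -0.22 e at the transition state. At the aryl end of partner A it starts with C1 with a charge of 0.03 e at the reactant end of the path and reaches C1 with a charge of 0.10 e at the transition state. On partner B it starts with C7 with a charge of -0.14 e at the reactant end of the path and reaches C7 with a charge of -0.18 e at the transition state.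

Then the bonds. For the forming pair, the bond order of C1-C7 at the transition state, 0.23, and that of C9-C3, 0.22, are about the same. The bonds that the partners bring along stand at a bond order of 1.51 for C7-C3 at the transition state and a bond order of 1.46 for C9-N6. How far have the forming bonds come? C1-C7 has covered 19% of the way to its product bond order, and C9-C3 has covered 18% of the way to its product bond order. On average the two forming bonds stand at 18% of their change in bond order. The calculation also assigns a synchronicity of 0.99 at the transition state. At the transition state, C1-C7 and C9-C3 are about equally far along. That leaves the look of the transition state as a whole. The blind forecast that the transition state would be early holds: the transition state is early.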